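Student: When benzyl azide adds to methylcyclopropene, where on the way does the top of the barrier lie, and how do the two new bonds stand there?

Tutor: Let us begin with what the drawings show. The azide is `c1ccc(C[N:7]=[N+:3]=[N-:6])cc1`. Its three nitrogens sit in a row: N7 carries the benzyl group, N3 is the middle atom with the positive formal charge, and N6 is the open end with the negative formal charge. The other partner is `C[C:2]1=[CH:9]C1`, a ring of three carbons holding one double bond, C2-C9. C2 bears the methyl group, C9 bears a hydrogen, and both are tied to the same methylene carbon.

Now the product, `C[C@@:2]12C[C@@H:9]1[N:6]=[N:3][N:7]2Cc1ccccc1`. N7 is bonded to C2 and N6 to C9, so two bonds form, N7-C2 and N6-C9. C2-C9 drops to a single bond and stays as the edge shared by the three-membered ring and the new five-membered ring. N7-N3 drops to a single bond as well, and the formal charges are gone. The substituted nitrogen has thus met the substituted carbon, and the bare nitrogen end has met the carbon with the hydrogen. At the saddle point the reacting atoms N7, N3, N6, C9 and C2 form a ring of five atoms.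

That leaves the questions the drawings cannot answer. Where on the path does the energy reach its top? How long are the two new bonds there, and how do they compare? Do the bond changes come in one go or in separate phases? How high is the barrier?

Two conventions are needed for the walk. For the energies, barriers are counted from the complex of the two partners; unless something else is named they are given in electronic energy, in the gas phase, at B3LYP-D3(BJ)/def2-SVP. For the bonding, the bond orders are of Wiberg's kind, in the IAO basis.

Start from the reactant end and keep your eye on the two gaps between nitrogen and carbon, looking for the place where the energy is at its top. The calculation finds that the transition state lies at 31% of the stretch of the path in which the bonds change. Looking at the molecule there, at 31% of the stretch of the path in which the bonds change the electronic energy at B3LYP-D3(BJ)/def2-SVP in the gas phase is 15.4 kcal/mol above the complex of the two partners, with N7-C2 at 2.29 Å (bond order 0.23), N6-C9 at 2.22 Å (0.28). As for which of the two contacts has come further, N6-C9 and N7-C2 are about equally far along at the transition state. On the position of this point among the bond changes, judged by how far the bond changes have come, the transition state is early.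

The height of the climb is then a 15.4 kcal/mol barrier in electronic energy above the complex of the two partners at B3LYP-D3(BJ)/def2-SVP in the gas phase. A single-point energy on the same geometries yields a 19.3 kcal/mol barrier in electronic energy above the complex of the two partners at ωB97M-V/def2-TZVP//B3LYP-D3(BJ)/def2-SVP in the gas phase.

You also asked, in effect, whether there is any pause on the way across. According to the computed path, along the path the bonds change in one stage.

What remains is the product end. Look again at the same two distances, now as ring bonds of the bicyclic product, and at the energy beside them: at 96% of the stretch of the path in which the bonds change the electronic energy at B3LYP-D3(BJ)/def2-SVP in the gas phase is 35.8 kcal/mol below the complex of the two partners, with N7-C2 at 1.62 Å (bond order 0.89), N6-C9 at 1.49 Å (1.01).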